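Start with the drawing: `CCC(=O)[N-:2][N+:3](C)=[CH2:5].C[CH:6]=[CH2:8]>>CCC(=O)[N:2]1[N:3](C)[CH2:5][C@H:6](C)[CH2:8]1`. N2 carries the propanoyl group, with the carbonyl carbon bonded straight to it, and it bears a formal negative charge. Next door, N3 carries a methyl group and a formal positive charge, and it is double-bonded to C5, a bare methylene end. On the alkene, C6 carries a methyl group and C8 is the bare methylene end. The step drawn here, read from left to right, is a 1,3-dipolar cycloaddition of an azomethine imine to an alkene. Two bonds form, C5-C6 and N2-C8. C5-N3 drops to a single bond, and C6-C8 drops to a single bond. The product, `CCC(=O)[N:2]1[CH2:8][C@@H:6](C)[CH2:5][N:3]1C`, holds a five-membered ring. That ring runs N2, N3, C5, C6, C8 and back to N2. The methyl group of the alkene stays on C6, now a stereocentre, and the propanoyl group stays on N2. Both formal charges are gone in the product as drawn. The transition state in the calculation has the exo shape, with the methyl group on C6 as the reference group.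

I want two things from a calculation on this step: where the barrier sits and how high it is. Here the level is B3LYP-D3(BJ)/def2-SVP in the gas phase, energies are told in electronic energy and a barrier is measured from the complex of the two partners, save where something else is named. By bond order is meant the Wiberg bond order in the IAO basis, by charge the IAO charge.

Take the pair C5 and C6 and the pair N2 and C8 as the atoms to watch: once 3% of the stretch of the path in which the bonds change lies behind, the electronic energy at B3LYP-D3(BJ)/def2-SVP in the gas phase has come to 4.3 kcal/mol above the complex of the two partners; C5-C6 measures 2.86 Å (bond order 0.05), N2-C8 measures 2.69 Å (0.06). The path runs in one stage.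

Where does the transition state lie? The transition state comes at 45% of the stretch of the path in which the bonds change. What do C5-C6 and N2-C8 look like at that spot? Once 45% of the stretch of the path in which the bonds change lies behind, the electronic energy at B3LYP-D3(BJ)/def2-SVP in the gas phase has come to 10.2 kcal/mol above the complex of the two partners; C5-C6 measures 2.24 Å (bond order 0.34), N2-C8 measures 2.28 Å (0.28). How high is the climb? The calculation gives a 10.2 kcal/mol barrier at B3LYP-D3(BJ)/def2-SVP in the gas phase, in electronic energy, above the complex of the two partners, with a 13.9 kcal/mol barrier at ωB97M-V/def2-TZVP//B3LYP-D3(BJ)/def2-SVP in the gas phase, in electronic energy, above the complex of the two partners beside it. How far have the two forming bonds come at the transition state? The two forming bonds have made 32% of their change in bond order at the transition state, on average: by that measure (under 40% early, over 60% late) it is early; where it lies on the way, in per cent of the stretch, is another measure.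

On the other slope of the barrier, the bonds to look at are again C5-C6 and N2-C8: once 96% of the stretch of the path in which the bonds change lies behind, the electronic energy at B3LYP-D3(BJ)/def2-SVP in the gas phase has come to 26.0 kcal/mol below the complex of the two partners; C5-C6 measures 1.58 Å (bond order 0.95), N2-C8 measures 1.68 Å (0.87). The point at 96% of that stretch is not the path's end: its energy stands 14.0 kcal/mol above the minimum at the product end of the path. The step as a whole comes to a -40.0 kcal/mol reaction energy at B3LYP-D3(BJ)/def2-SVP in the gas phase, in electronic energy, between the minima at the two ends of the path.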